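Both reactions start from a silyl group on the methylene end of a three-carbon chain that holds one double bond, and both end with that silyl group on the other end of the chain. Take the cyanomethyl case, `N#CC/[CH:7]=[CH:1]/[CH2:5][SiH3:6]>>N#CC[C@H:7]([CH:1]=[CH2:5])[SiH3:6]`, and the 4-(trifluoromethyl)phenyl case, `FC(F)(F)c1ccc(/[CH:7]=[CH:1]/[CH2:5][SiH3:6])cc1>>FC(F)(F)c1ccc([C@@H:7]([CH:1]=[CH2:5])[SiH3:6])cc1`. The same four bonds change in each: Si6-C7 forms, Si6-C5 breaks, C5-C1 rises to a double bond and C1-C7 drops to a single bond. C1 stays in the middle, bonded to C5 and C7 throughout.

The one thing changed is the group on C7, an atom that gains a bond. In the cyanomethyl member a methylene carbon joins C7 to the cyano group. In the other member C7 is bonded straight to a benzene ring, and the trifluoromethyl group sits on the opposite side of that ring.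

How high is the barrier in each member? And what do Si6-C7 and Si6-C5 look like at each transition state?

Unless something else is named, an energy here is an electronic energy at ωB97M-V/def2-TZVP on geometries from B3LYP-D3(BJ)/def2-SVP in the gas phase, and a barrier is counted from the reactant at its lowest located minimum. On swapping the group on C7, from the 4-(trifluoromethyl)phenyl member to the cyanomethyl member the barrier in electronic energy above the reactant at its lowest located minimum at ωB97M-V/def2-TZVP//B3LYP-D3(BJ)/def2-SVP in the gas phase goes up by 2.6 kcal/mol, from 46.8 kcal/mol to 49.4 kcal/mol.

Now the transition states, one bond at a time. By bond order is meant the Wiberg bond order in the IAO basis, by charge the IAO charge, at B3LYP-D3(BJ)/def2-SVP. The group sits on C7, and the bond to ask about next is Si6-C7, the new one at that carbon. How far has it come? The two members are about the same in the share of its change in bond order that Si6-C7 has made, the charge on Si6 and the charge on C7, all at the transition state.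

At the other end of the chain stands Si6-C5, the bond that breaks. How far has that one gone? The share of its change in bond order that Si6-C5 has made at the transition state of the 4-(trifluoromethyl)phenyl member, 80%, is larger than that at the transition state of the cyanomethyl member, 73%. Setting the two silicon bonds against each other inside each member, at the transition state of the 4-(trifluoromethyl)phenyl member, Si6-C7 is less advanced than Si6-C5, and at the transition state of the cyanomethyl member, Si6-C5 is further along than Si6-C7.

C5 is the carbon that loses silicon. What charge does it carry in each member? The charge on C5 at the transition state of the 4-(trifluoromethyl)phenyl member, -0.40 e, is more positive than that at the transition state of the cyanomethyl member, -0.43 e.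

Where on the path does each saddle point sit? The transition state is central in both members.

Where does the step end? The calculation arrives at a reaction energy for the cyanomethyl member of 3.5 kcal/mol in electronic energy between the separate, relaxed molecules of the two sides at ωB97M-V/def2-TZVP//B3LYP-D3(BJ)/def2-SVP in the gas phase. Next comes a reaction energy for the 4-(trifluoromethyl)phenyl member of 4.5 kcal/mol in electronic energy between the separate, relaxed molecules of the two sides at ωB97M-V/def2-TZVP//B3LYP-D3(BJ)/def2-SVP in the gas phase.

Back to the barrier once more: the barrier in electronic energy above the reactant at its lowest located minimum at B3LYP-D3(BJ)/def2-SVP in the gas phase for the cyanomethyl member, 51.5 kcal/mol, is higher than that for the 4-(trifluoromethyl)phenyl member, 47.5 kcal/mol.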